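In `S1C(=CC=CC1)C1=CC=C(CS1)c1c(c[n:8]cn1)Br.[CH3:6][Br:2]>>C1(C2=CC=CCS2)=CC=C(c2nc[n+:8]([CH3:6])cc2Br)CS1.[Br-:2]` one bond has to be made, N8-C6, and one has to be broken, C6-Br2. The step is a halide displacement at carbon by a pyridine-type nitrogen. The substrate carries a six-membered ring with two ring nitrogens and a bromine on it. N8 is one of those ring nitrogens, and C6 is the methyl carbon of the bromomethane. On the left stand two neutral molecules. On the right N8 carries the methyl group and a formal positive charge, and Br2 is a bromide anion.

A chemist who asks for the barrier of this step wants one figure. How high is the saddle point between these two sides? Does that height stay one figure when the kind of energy changes? And what becomes of it when the count begins somewhere else?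

Here, the scale is gas-phase electronic energy, from the separated molecules, where nothing else is named. The energies and structures were taken from OrbMol v2, a neural network potential. The saddle point of this step has a barrier of 31.9 kcal/mol, in electronic energy, above the separated molecules. A single starting conformer lies behind the barrier.

Now for the next kind of energy. The treatment of low modes after Grimme gives each vibration an entropy between that of a harmonic oscillator and that of a free rotor, the softer the vibration the closer to the rotor, while zero-point energy and enthalpy stay harmonic. The same saddle point then shows a barrier of 43.7 kcal/mol, in free energy (298 K and 1 atm, low modes treated after Grimme), above the isolated molecules. Put as a shift, free energy in place of electronic energy lifts the barrier counted from the separate molecules by 11.8 kcal/mol.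

Two partners also leave a choice of where to count. They can be taken apart from each other, or as the one unit that they form on meeting. For that unit the computation shows a barrier of 33.8 kcal/mol, in electronic energy, above the two partners' complex. Set side by side, the electronic barrier is 1.9 kcal/mol higher from the partners' complex than from the separated molecules. The free-energy counterpart is a barrier of 35.9 kcal/mol, in free energy, above the partners' complex. The potential stands in for ωB97M-V in def2-TZVPD.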